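`C[C:7]#[CH:8].FC(F)[S:5][OH:4]`

Both reactions start from the same alkyne, `C[C:7]#[CH:8]`, and both bring to it a sulfur atom S5 that carries a hydroxyl group, O4 with its hydrogen H4. Written out for the difluoromethyl member, the step is `C[C:7]#[CH:8].FC(F)[S:5][OH:4]>>C[C:7](=[CH2:8])[S@:5](C(F)F)=[O:4]`. The same three drawn changes belong to both members: C8-H4 forms, C7-S5 forms and O4-H4 breaks. S5 ends up on C7, the carbon that bears the methyl group, H4 ends up on the terminal carbon C8, and O4 stays on S5.

What differs? The group on S5, and nothing else: `[OH:4][S:5]C(F)F` against `[OH:4][S:5]C1CCCC1`. The difluoromethyl group is one carbon with two fluorines and a hydrogen; the cyclopentyl group is a ring of five carbons. Either way, the group sits directly on S5, an atom that gains a bond in this step. Two questions are open. How high is the barrier with each group? And how do the changing bonds compare at the two transition states?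

The barrier can be settled at once. The setting, unless another is named: electronic energy, ωB97M-V/def2-TZVP//B3LYP-D3(BJ)/def2-SVP, the gas phase, with a barrier measured from the separated molecules. For this swap of groups, from the cyclopentyl member to the difluoromethyl member the barrier in electronic energy above the separated molecules at ωB97M-V/def2-TZVP//B3LYP-D3(BJ)/def2-SVP in the gas phase goes up by 2.6 kcal/mol, from 13.7 kcal/mol to 16.3 kcal/mol.

Now the transition states, one bond at a time. The group stands on S5, and the bond that S5 is forming is C7-S5. How long is it at each saddle point? C7-S5 at the transition state of the difluoromethyl member, 2.45 Å, is longer than that bond at the transition state of the cyclopentyl member, 2.39 Å. Bond orders are Wiberg bond orders in the IAO basis, at B3LYP-D3(BJ)/def2-SVP. How far has this bond come in those terms? In the calculation, the share of its change in bond order that C7-S5 has made at the transition state of the cyclopentyl member, 44%, is larger than that at the transition state of the difluoromethyl member, 38%.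

Next is the bond that H4 leaves. What is the distance between O4 and H4 in the two structures? O4-H4 at the transition state of the cyclopentyl member, 1.17 Å, is shorter than that bond at the transition state of the difluoromethyl member, 1.22 Å. Then comes the bond that H4 moves toward, where the optimised structures show that C8-H4 at the transition state of the cyclopentyl member, 1.44 Å, is longer than that bond at the transition state of the difluoromethyl member, 1.37 Å. In bond order, C8-H4 has covered 39% of the way to its product bond order at the transition state of the cyclopentyl member, and C8-H4 has covered 44% of the way to its product bond order at the transition state of the difluoromethyl member.

How evenly do the two bonds to H4 change within each member? At the transition state of the cyclopentyl member, O4-H4 and C8-H4 are about equally far along, and at the transition state of the difluoromethyl member, O4-H4 and C8-H4 are about equally far along. As for the place of the saddle point on the path, the transition state is central in both members.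

Where does the step end? In the calculation, the reaction energy in electronic energy between the separate, relaxed molecules of the two sides at ωB97M-V/def2-TZVP//B3LYP-D3(BJ)/def2-SVP in the gas phase for the cyclopentyl member, -30.9 kcal/mol, is lower than that for the difluoromethyl member, -26.0 kcal/mol.

Does the barrier go along with the C8-H4 distance at the transition state in this pair? In this pair the lower barrier in electronic energy above the separated molecules at ωB97M-V/def2-TZVP//B3LYP-D3(BJ)/def2-SVP in the gas phase goes with the longer C8-H4 distance at the transition state.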